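What sits on the reacting atoms? The diazo ester `COC(=O)[CH:1]=[N+:4]=[N-:7]` carries its ester group and one hydrogen on C1, with N4 in the middle of the diazo unit and N7 at its end. The alkyne `C[C:2]#[C:9]c1ncco1` carries a methyl group on C2 and an oxazol-2-yl group on C9. In the second pair the same diazo ester meets `C[C:2]#[C:9]C(F)F`, where a difluoromethyl group stands on C9 and all else stays as it was.

Where does the change sit? Both reactions are drawn the same way, here for the first pair: `COC(=O)[CH:1]=[N+:4]=[N-:7].C[C:2]#[C:9]c1ncco1>>COC(=O)[C@@H:1]1[N:4]=[N:7][C:9](c2ncco2)=[C:2]1C`. C1-C2 and N7-C9 are the two new bonds, and the drawn product has C2-C9 as a double bond, C1-N4 as a single bond and N4-N7 as a double bond. The varied group is attached directly to C9, an atom that gains a bond.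

What should the change do? The forecaster reasoned that the difluoromethyl group would draw electron density through its sigma bonds and would offer no pi system at C9. The oxazol-2-yl ring should extend the conjugation of the alkyne and should spread out the electron density gathering at C9 as N7-C9 forms. The forecaster expected that ring to ease the bending of the alkyne as well. The forecaster concluded that the oxazol-2-yl member would have the lower barrier and guessed the size of the gap.

What follows is electronic energy at ωB97M-V/def2-TZVP on geometries from B3LYP-D3(BJ)/def2-SVP in the gas phase, with each barrier counted from the complex of the two partners, wherever nothing else is named. The blind forecast that the oxazol-2-yl member would have the lower barrier does not hold: the barrier in electronic energy above the complex of the two partners at ωB97M-V/def2-TZVP//B3LYP-D3(BJ)/def2-SVP in the gas phase for the difluoromethyl member, 24.8 kcal/mol, is lower than that for the oxazol-2-yl member, 27.5 kcal/mol. Now the size of the gap: the blind forecast of 2.0 kcal/mol for the gap by which the oxazol-2-yl member would lie below the other, both barriers taken in electronic energy above the complex of the two partners at ωB97M-V/def2-TZVP//B3LYP-D3(BJ)/def2-SVP in the gas phase, came out 4.7 kcal/mol too large. Set side by side in the calculation, the barrier in electronic energy above the complex of the two partners at ωB97M-V/def2-TZVP//B3LYP-D3(BJ)/def2-SVP in the gas phase of the difluoromethyl member lies 2.7 kcal/mol below that of the oxazol-2-yl member.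

What do the two transition states look like? By bond order is meant the Wiberg bond order in the IAO basis, by charge the IAO charge, at B3LYP-D3(BJ)/def2-SVP. The transition state is early in both members. The question goes to N7-C9, the bond that reaches the carbon bearing the varied group, and then to C1-C2, along with the charges on the four atoms that these bonds join. The two members are about the same in the mean share of their change in bond order that the two forming bonds have made, the charge on C1, the charge on N7, the charge on C2, the charge on C9 and the synchronicity, all at the transition state.

Where does the step end? The two paths close on the rings `COC(=O)[C@@H]1N=NC(c2ncco2)=C1C` and `COC(=O)[C@@H]1N=NC(C(F)F)=C1C`. The reaction energy in electronic energy between the minima at the two ends of the path at ωB97M-V/def2-TZVP//B3LYP-D3(BJ)/def2-SVP in the gas phase for the oxazol-2-yl member, -41.5 kcal/mol, is higher than that for the difluoromethyl member, -42.8 kcal/mol.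

What do the geometries' own energies give? The oxazol-2-yl member has a 26.4 kcal/mol barrier in electronic energy above the complex of the two partners at B3LYP-D3(BJ)/def2-SVP in the gas phase for the oxazol-2-yl member. The difluoromethyl member has a 23.9 kcal/mol barrier in electronic energy above the complex of the two partners at B3LYP-D3(BJ)/def2-SVP in the gas phase for the difluoromethyl member.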